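At the saddle point of `C[CH:6]=[N+:8]=[N-:4].C[C:1](C)=[CH:5]C1CC1>>C[C@H:6]1[N:8]=[N:4][C:1](C)(C)[C@H:5]1C1CC1` the reacting atoms C6, N8, N4, C1 and C5 form a ring of five atoms, and in that ring the bonds change. The step drawn here, read from left to right, is a 1,3-dipolar cycloaddition of a diazo compound to an alkene. In `C[CH:6]=[N+:8]=[N-:4]` the carbon C6 carries a methyl group and a hydrogen and is double-bonded to N8, and N8 is double-bonded to the terminal nitrogen N4; N8 bears a formal positive charge and N4 a formal negative charge. In `C[C:1](C)=[CH:5]C1CC1` a double bond joins C1, which carries two methyl groups, to C5, which carries a hydrogen and a cyclopropyl group. Two bonds form, C6-C5 and N4-C1. C5-C1 drops to a single bond, and C6-N8 drops to a single bond. The product `C[C@H]1N=NC(C)(C)[C@H]1C1CC1` is drawn as a five-membered ring. In it a double bond joins the two nitrogens.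

The saddle point and the minima on both sides were optimised at B3LYP-D3(BJ)/def2-SVP, and every other level named below is a single point on those geometries. How high is the barrier at the level of the geometry? What do the other levels give for the barrier and the reaction energy, and what is the shift at each of them?

Unless something else is named, barriers are counted from the separated molecules and given in electronic energy, in the gas phase, at B3LYP-D3(BJ)/def2-SVP. The calculation gives a 13.6 kcal/mol barrier above the separated molecules, in electronic energy at B3LYP-D3(BJ)/def2-SVP in the gas phase. The step as a whole comes with a -33.9 kcal/mol reaction energy between the separate, relaxed molecules of the two sides, in electronic energy at B3LYP-D3(BJ)/def2-SVP in the gas phase.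

The next level, B3LYP-D3(BJ)/def2-TZVP, has the functional of the geometry's level and another basis set. The single point there yields a 16.4 kcal/mol barrier above the separated molecules, in electronic energy at B3LYP-D3(BJ)/def2-TZVP//B3LYP-D3(BJ)/def2-SVP in the gas phase. The step as a whole then carries a -29.4 kcal/mol reaction energy between the separate, relaxed molecules of the two sides, in electronic energy at B3LYP-D3(BJ)/def2-TZVP//B3LYP-D3(BJ)/def2-SVP in the gas phase. From B3LYP-D3(BJ)/def2-SVP to B3LYP-D3(BJ)/def2-TZVP//B3LYP-D3(BJ)/def2-SVP the barrier, counted from the separated molecules, rises by 2.8 kcal/mol; both barriers are in electronic energy in the gas phase.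

PBE0-D3(BJ)/def2-SVP has the basis set of the geometry's level and another functional. Its single point comes to a 13.5 kcal/mol barrier above the separated molecules, in electronic energy at PBE0-D3(BJ)/def2-SVP//B3LYP-D3(BJ)/def2-SVP in the gas phase. Beside that barrier stands a -41.6 kcal/mol reaction energy between the separate, relaxed molecules of the two sides, in electronic energy at PBE0-D3(BJ)/def2-SVP//B3LYP-D3(BJ)/def2-SVP in the gas phase. From B3LYP-D3(BJ)/def2-SVP to PBE0-D3(BJ)/def2-SVP//B3LYP-D3(BJ)/def2-SVP the barrier, counted from the separated molecules, moves by 0.1 kcal/mol: the two values count as about the same; both barriers are in electronic energy in the gas phase.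

Two levels remain, each with its own functional and its own basis set. For M06-2X/6-311+G(d,p) the step has a 16.0 kcal/mol barrier above the separated molecules, in electronic energy at M06-2X/6-311+G(d,p)//B3LYP-D3(BJ)/def2-SVP in the gas phase, and the two sides are separated by a -40.9 kcal/mol reaction energy between the separate, relaxed molecules of the two sides, in electronic energy at M06-2X/6-311+G(d,p)//B3LYP-D3(BJ)/def2-SVP in the gas phase. From B3LYP-D3(BJ)/def2-SVP to M06-2X/6-311+G(d,p)//B3LYP-D3(BJ)/def2-SVP the barrier, counted from the separated molecules, rises by 2.4 kcal/mol; both barriers are in electronic energy in the gas phase.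

For ωB97X-D/def2-TZVP the saddle point stands at a 19.3 kcal/mol barrier above the separated molecules, in electronic energy at ωB97X-D/def2-TZVP//B3LYP-D3(BJ)/def2-SVP in the gas phase, and the two sides are separated by a -38.4 kcal/mol reaction energy between the separate, relaxed molecules of the two sides, in electronic energy at ωB97X-D/def2-TZVP//B3LYP-D3(BJ)/def2-SVP in the gas phase. From B3LYP-D3(BJ)/def2-SVP to ωB97X-D/def2-TZVP//B3LYP-D3(BJ)/def2-SVP the barrier, counted from the separated molecules, rises by 5.7 kcal/mol; both barriers are in electronic energy in the gas phase.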